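Bonds to make, by atom label, in this reaction: `COC(=O)[N:1]=[N+:5]=[N-:6].O=[N+]([O-])[CH:3]=[CH2:4]>>COC(=O)[N:1]1[N:5]=[N:6][CH2:4][C@@H:3]1[N+](=O)[O-]`. As drawn, from left to right, this step is a 1,3-dipolar cycloaddition of an azide to an alkene. Two bonds form: N1-C3 and N6-C4. The left-hand molecule is the azide, a chain of N1, N5 and N6, with a methoxycarbonyl group on N1; the carbonyl carbon of that group is bonded directly to N1. N5 carries the formal plus charge and N6 the formal minus charge. The right-hand molecule is nitroethene: C3 bears the nitro group and one hydrogen, and C4 is the methylene end. N1-N5 drops to a single bond. C3-C4 drops to a single bond. The product is a five-membered ring of N1, N5, N6, C4 and C3, with a double bond between N5 and N6 and no formal charge on either atom. N1 has three bonds in the product, to N5, C3 and the carbonyl carbon. C3 is a stereocentre there, bonded to N1, C4, the nitro nitrogen and one hydrogen, and it is drawn with a defined configuration. Each barrier stands above the separated molecules; the structures are the gas-phase ones throughout, and a solvent model is laid on them in single-point calculations; every barrier here is an electronic energy at B3LYP-D3(BJ)/def2-SVP. This step's barrier is 15.4 kcal/mol in a conductor-like polarizable continuum model of acetonitrile and 13.4 kcal/mol in the SMD (solvation model based on density) continuum model of acetonitrile; that makes a shift of -2.0 kcal/mol. Among the steps counted for the class, 647 in all, the barrier shifts by a median of -1.4 kcal/mol, in eight of ten steps by -1.7 kcal/mol to -1.0 kcal/mol; this step belongs to those counted and lies below that span. With a further step of the class in view, the barrier in the SMD model of acetonitrile is estimated as the one in the conductor-like model of acetonitrile less 1.4 kcal/mol, in most cases within 0.4 kcal/mol (so far does the span reach from its median); the margin is as wide as the shift scatters in the class and says nothing of a model's accuracy. For the step at hand, 15.4 kcal/mol less 1.4 kcal/mol gives 14.0 kcal/mol; computed in the SMD model of acetonitrile, the barrier is 13.4 kcal/mol; the two lie 0.6 kcal/mol apart, outside the margin; the barrier in the conductor-like model of acetonitrile, left as it is, lies 2.0 kcal/mol from the value computed in the SMD model of acetonitrile.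

How often such an estimate holds was counted on some computed cases of the class; for further cases it may hold less often.

On the same geometries the more reliable ωB97M-V/def2-TZVP puts this step's gas-phase barrier 7.1 kcal/mol higher than B3LYP-D3(BJ)/def2-SVP does.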